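`CCC[C-:6]([CH:9]=[CH2:3])[N+:7]#[C:8]C>>CCC[C:6]1=[CH:9][CH2:3][C:8](C)=[N:7]1`

`CO[C-:6]([CH:9]=[CH2:3])[N+:7]#[C:8]C>>CO[C:6]1=[CH:9][CH2:3][C:8](C)=[N:7]1`

The two reactions drawn here belong to one class: read from left to right, each is a 1,5-electrocyclisation of a C-vinyl nitrile ylide.

Both reactions run along the same chain of five atoms: C3, C9, C6, N7 and C8. In each reactant, C6 bears the formal negative charge and carries the vinyl unit of C9 and C3. N7 bears the formal positive charge and is triply bonded to C8, which carries a methyl group. C8-C3 forms as the one new bond and closes a five-membered ring, and no bond breaks. In the same step, C6-C9 rises to a double bond, C9-C3 drops to a single bond and N7-C8 drops to a double bond. The one group that differs stands on C6: a propyl group in the propyl member, a methoxy group in the methoxy member. C6 lies two bonds from each end of the new bond. Each product is a neutral ring holding one nitrogen, with a methylene carbon at C3.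

Which barrier is the lower is said only for gaps over 1.0 kcal/mol; for either member a barrier is the height above the reactant at its lowest located minimum; no structure is optimised anew for the other kind of energy: geometries and harmonic frequencies are those of B3LYP-D3(BJ)/def2-SVP; the numbers compared are barriers at B3LYP-D3(BJ)/def2-SVP in the gas phase; 298.15 K and 1 atm, ideal gas, are the conditions of the free energies. In electronic energy the calculation gives 12.6 kcal/mol for the propyl member and 10.1 kcal/mol for the methoxy member: the two lie 2.5 kcal/mol apart, and the methoxy member has the lower barrier. In free energy one finds a barrier of 12.8 kcal/mol for the propyl member and of 11.1 kcal/mol for the methoxy member; the gap is 1.7 kcal/mol, and the lower barrier is the methoxy member's. The change from electronic energy to free energy moves the propyl member's barrier by +0.2 kcal/mol and the methoxy member's by +1.0 kcal/mol; the gap, the methoxy member's barrier less the propyl member's, goes from -2.5 kcal/mol to -1.7 kcal/mol: a move of 0.8 kcal/mol. Among 112 counted pairs that 98 reactions of the class form, 0.8 kcal/mol is the median size of a barrier's move and 0.4 kcal/mol that of a gap's; eight of ten gaps move by 1.1 kcal/mol or less; among the 57 pairs with a called gap in electronic energy the order is the same in free energy for 43, the other way round for 1 and too close to call for 13; the count holds this pair too. With a further pair of the class in view, the gap in free energy is estimated as the gap in electronic energy, plus or minus 1.1 kcal/mol in eight cases of ten; against a gap's 0.4 kcal/mol, a barrier's own median move is 0.8 kcal/mol: twice as much or more; how true the harmonic treatment is lies outside these numbers. Worked on this pair: a move of 0.8 kcal/mol, within the 1.1 kcal/mol that eight of ten keep; the methoxy member has the lower barrier in electronic energy and in free energy alike: the order holds.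

How often such an estimate holds was counted on some computed cases of the class; for further cases it may hold less often.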